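The question is this: for the step `CC(C)O[C:9]1=[C:8](C(F)(F)F)[CH2:2][N:5]=[N:1][CH2:3]1>>CC(C)O[C:9]([C:8](C(F)(F)F)=[CH2:2])=[CH2:3].[N:5]#[N:1]`, which bonds change and how high is the barrier?

The reactant `CC(C)O[C:9]1=[C:8](C(F)(F)F)[CH2:2][N:5]=[N:1][CH2:3]1` holds a six-membered ring with two adjacent nitrogens. Going round it, the atoms are C9, C8, C2, N5, N1 and C3, and C3 closes back onto C9. C9 carries the isopropoxy group through its oxygen, and C8 carries the trifluoromethyl group. These two carbons share the only carbon-carbon double bond of the ring. C2 is a methylene carbon next to C8, and C3 is a methylene carbon next to C9. C2 is bonded to N5 and C3 to N1, and N1 and N5 share a double bond. Both substituents therefore stand on the alkene carbons, and each of those carbons has a methylene neighbour that is bonded to a ring nitrogen. No atom bears a formal charge in any structure drawn.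

The products show what has to happen. The two nitrogens leave as `[N:5]#[N:1]`, and the four carbons stay behind as the open chain `[CH2:3]=[C:9](OC(C)C)[C:8](=[CH2:2])C(F)(F)F`. Two bonds break: C2-N5 and C3-N1. No new bond appears between atoms that were unconnected. The rest is a change of bond order along the same skeleton. C2-C8 rises to a double bond, and so does C9-C3. C8-C9 drops to a single bond. N1-N5 rises to a triple bond. Every ring atom thus has a bond that changes, while the isopropoxy and trifluoromethyl groups stay attached as they were. In the open chain, C2 and C3 are the methylene ends, and the two substituents stand on the inner carbons. What remains to be answered is the height of the barrier on the way to these two products.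

Energies are electronic, at B3LYP-D3(BJ)/def2-SVP; the barrier is counted from the minimum at the reactant end of the path; each number in a solvent rests on single points at the gas-phase geometries and is set against the gas phase; 0.5 kcal/mol or less counts as about the same. For this loss of the two nitrogens, the calculation finds a barrier of 10.1 kcal/mol in the gas phase. With the conductor-like model, acetonitrile raises the barrier by 1.4 kcal/mol; toluene raises it by 0.8 kcal/mol. With SMD, acetonitrile raises the barrier by 2.2 kcal/mol; toluene raises it by 1.3 kcal/mol. Between the conductor-like model and SMD the barrier differs most for acetonitrile: by 0.8 kcal/mol, SMD's being the higher. Charges are IAO charges. The labelled atoms are, as drawn, the ring nitrogens N1 and N5, the methylene carbons C2 and C3, and the alkene carbons C8 and C9; at them C2-N5 and C3-N1 break, C2-C8 and C9-C3 rise to double bonds, N1-N5 rises to a triple bond, and C8-C9 drops to a single bond. Signs aside, the labelled atoms bear about as much charge at the transition state as at the reactant end of the path. Of every 100 steps computed alike whose labelled atoms bear about as much charge, signs aside, at the transition state, acetonitrile in the conductor-like model lowers the barrier in 51, leaves it about the same in 33 and raises it in 16: this step is one of the 16 with the higher barrier; in SMD acetonitrile raises this step's barrier.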